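Two molecules, the ketene `O=[C:9]=[C:2](F)F` and the alkyne `CC[C:8]#[C:4]C[Si](C)(C)C`, can join in two ways, and the paths differ in which atoms pair up. The ketene offers C9, its carbonyl carbon, and C2, the carbon that bears both fluorines. The alkyne offers two carbons named by their groups: C8, with the ethyl group, is the lighter-group carbon, and C4, with the trimethylsilylmethyl group, is the heavier-group carbon. Either alkyne carbon can bond to either ketene carbon, and the drawn structures leave the pairing open.

On the lighter-group carbon to carbonyl carbon path, drawn as `O=[C:9]=[C:2](F)F.CC[C:8]#[C:4]C[Si](C)(C)C>>CC[C:8]1=[C:4](C[Si](C)(C)C)[C:2](F)(F)[C:9]1=O`, C9-C8 forms and C2-C4 forms, giving `CCC1=C(C[Si](C)(C)C)C(F)(F)C1=O`. On the heavier-group carbon to carbonyl carbon path, drawn as `O=[C:9]=[C:2](F)F.CC[C:8]#[C:4]C[Si](C)(C)C>>CC[C:8]1=[C:4](C[Si](C)(C)C)[C:9](=O)[C:2]1(F)F`, C9-C4 forms and C2-C8 forms, giving `CC[C:8]1=[C:4](C[Si](C)(C)C)[C:9](=O)[C:2]1(F)F`. Each product holds a four-membered ring. The two products are isomers: they differ in which carbon of the ring double bond, the one with the ethyl group or the one with the trimethylsilylmethyl group, is bonded to the carbonyl carbon. On both paths C2-C9 drops to a single bond, and the bond between C4 and C8, triple in the alkyne, is drawn double in the product.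

Several questions stay open at this point. How far has each new bond come at each transition state? How high does each transition state stand? Which path has the lower barrier, and by how much? Do the two products differ in energy? And do the charges on the alkyne carbons differ between the two transition states?

By bond order is meant the Wiberg bond order in the IAO basis, by charge the IAO charge, at B3LYP-D3(BJ)/def2-SVP. In the pairing of C9 with C8, C9-C8 has covered 25% of the way to its product bond order at the transition state of the lighter-group carbon to carbonyl carbon path, and C2-C4 has covered 4% of the way to its product bond order. The same question put to the pairing of C9 with C4 brings out that C9-C4 has covered 35% of the way to its product bond order at the transition state of the heavier-group carbon to carbonyl carbon path, and C2-C8 has covered 7% of the way to its product bond order.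

Now the heights of these two structures. Unless the sentence names something else, read every energy as electronic energy at ωB97M-V/def2-TZVP on geometries from B3LYP-D3(BJ)/def2-SVP in the gas phase and every barrier as measured from the separated molecules. In the calculation, from the heavier-group carbon to carbonyl carbon path to the lighter-group carbon to carbonyl carbon path the barrier in electronic energy above the separated molecules at ωB97M-V/def2-TZVP//B3LYP-D3(BJ)/def2-SVP in the gas phase goes down by 1.8 kcal/mol, from 1.0 kcal/mol to -0.8 kcal/mol. As for the fork itself, the lighter-group carbon to carbonyl carbon path is favoured over the heavier-group carbon to carbonyl carbon path, of the paths computed.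

What of the two products? The reaction energy in electronic energy between the separate, relaxed molecules of the two sides at ωB97M-V/def2-TZVP//B3LYP-D3(BJ)/def2-SVP in the gas phase on the heavier-group carbon to carbonyl carbon path, -76.8 kcal/mol, and that on the lighter-group carbon to carbonyl carbon path, -77.5 kcal/mol, are about the same.

The transition states themselves remain to be compared, one question at a time. On each path, which of the two new bonds has come further? At the transition state of the lighter-group carbon to carbonyl carbon path, C2-C4 is less advanced than C9-C8, and at the transition state of the heavier-group carbon to carbonyl carbon path, C2-C8 is less advanced than C9-C4. Where do the transition states stand along their paths? The transition state is early in both paths.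

Then the charges, beginning with the ketene carbons. The two paths are about the same in the charge on C2 and the charge on C9, all at the transition state. For the alkyne carbons, the optimised structure shows a charge of -0.03 e on C8 at the transition state of the lighter-group carbon to carbonyl carbon path beside a charge of 0.04 e on C4. Its counterpart shows a charge of 0.04 e on C8 at the transition state of the heavier-group carbon to carbonyl carbon path beside a charge of 0.01 e on C4.

For a second reading of the gap between the paths, the barrier in electronic energy above the separated molecules at B3LYP-D3(BJ)/def2-SVP in the gas phase on the lighter-group carbon to carbonyl carbon path, -5.8 kcal/mol, is lower than that on the heavier-group carbon to carbonyl carbon path, -4.4 kcal/mol.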